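Seeing `c1cc[c:1](cc1)[CH:4]n1c(C(O)=O)ncc1.c1(S(=O)(=O)[CH:5]=[CH2:3])ccccc1>>c1(C(=O)O)n([C@H:4]([c:1]2ccccc2)[CH2:3][CH:5]S(=O)(c2ccccc2)=O)ccn1`, the forecaster pictured a stabilised radical at C4 attacking the terminal carbon C3 and leaving a new radical at C5. As drawn, the step is an attack of a carbon radical on an alkene with an acceptor group. As drawn, C4 bears one hydrogen, the phenyl ring through C1 and a nitrogen of the imidazole ring, whose neighbouring ring carbon carries the carboxylic acid group. C5 bears the sulfonyl group. The C4-C3 bond forms, and the C3-C5 double bond of the vinyl sulfone falls to a single bond in the product.

The forecaster reasoned that the unpaired electron at C4 was delocalised into the phenyl ring. It reasoned that the ring nitrogen could donate some lone-pair density, but that the acid group would withdraw density from the ring. The forecaster judged the radical to be fairly stabilised and only moderately nucleophilic. That stability should raise the barrier, because addition would sacrifice much of the delocalisation. The radical at C5 would gain only a small stabilisation from the sulfonyl group. Polar matching should help, as the sulfonyl group would draw charge towards itself when C4 donated into C3. The forecaster expected attack at the unsubstituted methylene end to be easy. Because the partners were already assembled, the forecaster expected only a small entropy loss, and tightening of the soft modes should add a further increment in free energy. The forecaster also expected a long forming C4-C3 bond at the saddle point, since a carbon-carbon sigma bond would replace a pi bond while the stabilised radical would be lost.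

Turning to the calculation, barriers count from the complex of the two partners, as gas-phase free energy (298 K and 1 atm, low modes treated after Grimme). OrbMol v2 (a neural network potential) gave the geometries and energies. The height of the step comes out as a 14.6 kcal/mol barrier. The blind forecast of 10.0 kcal/mol for the barrier turned out 4.6 kcal/mol too low. The balance of the step is a reaction energy that comes to -4.7 kcal/mol from start to end of the path. Only one starting conformer and arrangement of the partners was followed.

The geometries give the remaining answers. The vinyl unit shows C3-C5 measuring 1.32 Å at the start of the path, C3-C5 measuring 1.36 Å at the transition state and C3-C5 measuring 1.48 Å at the product end. On the phenyl side of C4 the optimised structures have C4-C1 measuring 1.41 Å in the path's first minimum, C4-C1 measuring 1.46 Å at the saddle and C4-C1 measuring 1.51 Å at the end of the path. The new bond appears with a C4-C3 length of 1.55 Å at the path's end and C4-C3 measuring 2.15 Å in the transition structure. The guess of 2.27 Å for C4-C3 came out 0.12 Å too long. The potential approximates ωB97M-V with def2-TZVPD.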